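What could the forecaster see, and what was hidden? It could see the drawn structures, the list of bonds that change, and the method to be used. Energies, distances and bond orders were all hidden from it.

The reactant is `O=[C:2]1[CH2:7]/[C:5](=C\c2ncco2)[O:9]1`, a four-membered ring made of C2, C7, C5 and O9. C2 carries a carbonyl oxygen outside the ring. C5 carries an exocyclic double bond to a carbon that bears the oxazole ring. The products are `O=[C:2]=[O:9]` and `[CH2:7]=[C:5]=Cc1ncco1`. To get there, C7-C2 breaks and O9-C5 breaks. C2-O9 rises to a double bond, and C7-C5 rises to a double bond. All of this can be read from the drawing.

Which of the two breaking bonds would be stretched further at the saddle point? The forecaster reasoned that stretching O9-C5 would leave a carboxylate-like charge on the departing fragment and a cationic character on C5. It mistakenly thought that this positive character could spread through the exocyclic double bond into the oxazole ring, though the empty orbital of such a vinyl cation lies at right angles to that pi bond. The forecaster argued that opening C7-C2 on its own would place negative charge on a methylene carbon, and wrongly saw nothing to stabilise it, though C7 is allylic and the charge could be delocalised once the ring had opened. It therefore expected O9-C5 to be the longer of the two at the transition state. Both bonds were expected to be stretched past a normal single bond yet still short of separation.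

How high would the barrier be? The forecaster reasoned that cutting two sigma bonds in one motion should be costly. It expected the conjugation it had assumed at C5, and that in the product allene, to take something off that cost. As to the look of the transition state, the forecaster judged that both bonds would be partly stretched and the new double bonds only partly made, and it concluded that the transition state would be central.

Now the calculation. What has to be known before anything else is where the ring starts. The optimised reactant shows a C7-C2 distance of 1.53 Å at the reactant end of the path and an O9-C5 distance of 1.39 Å.

Where does the carbon-carbon bond stand at the saddle point? The optimised structure there has a C7-C2 distance of 1.84 Å at the transition state. The forecast of 1.95 Å for C7-C2 came out 0.11 Å too long, which counts as a hit.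

And the ring bond from oxygen to C5? Here the geometry shows an O9-C5 distance of 2.09 Å. On this second distance, the forecast of 2.10 Å for O9-C5 came out 0.01 Å too long, which counts as a hit.

Is the stationary point a genuine saddle point? The frequency analysis finds a single imaginary frequency of 885i cm-1.

Lengths alone do not tell how much bonding is left, and for that a definition is needed: by bond order is meant the Wiberg bond order in the IAO basis, by charge the IAO charge. For the two breaking bonds, the bond order of C7-C2 at the transition state, 0.50, is larger than that of O9-C5, 0.23. The two bonds that remain in the fragments show a bond order of 1.34 for C7-C5 at the transition state and a bond order of 1.48 for C2-O9. Set against the whole change from one end of the path to the other, C7-C2 has made 47% of its change in bond order, while O9-C5 has made 77% of its change in bond order. The two breaking bonds have made 62% of their change in bond order on average. Regarding the position of the saddle point along the path, the blind forecast that the transition state would be central does not hold: the transition state is late.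

What remains is the cost, and an energy means nothing until its convention is fixed: what follows is free energy (low modes after Grimme, 1 atm) at B3LYP-D3(BJ)/def2-SVP in the gas phase wherever nothing else is named, with each barrier counted from the minimum at the reactant end of the path. Between the two ends, the calculation gives a -6.4 kcal/mol reaction energy in free energy (low modes after Grimme, 1 atm) between the minima at the two ends of the path at B3LYP-D3(BJ)/def2-SVP in the gas phase. The climb to the saddle point comes out as a barrier of 48.4 kcal/mol in free energy (low modes after Grimme, 1 atm) above the minimum at the reactant end of the path at B3LYP-D3(BJ)/def2-SVP in the gas phase. For this height, the blind forecast of 32.0 kcal/mol for the barrier in free energy (low modes after Grimme, 1 atm) above the minimum at the reactant end of the path at B3LYP-D3(BJ)/def2-SVP in the gas phase came out 16.4 kcal/mol too low.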